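Let us put the step on the board: `Oc1c2c(n(c(c1C1=NS(=O)(=O)[c:1]3[cH:2][c:6](ccc3N1)O[C@@H](C(N)=O)C)=O)CCC(C)C)nccc2.[CH3:8]>>n1c2c(ccc1)c(c(c(n2CCC(C)C)=O)C1NC2=CC=[C:6](O[C@@H](C(N)=O)C)[C@@H:2]([CH3:8])[C:1]2S(=O)(=O)N=1)O`.

Looking at these structures, the forecaster reasoned that the ring would pay with its aromatic stabilisation for the new bond at C2. It argued that the unpaired electron should spread onto C1, onto C6 and onto the carbon para to C2. It reasoned, mistakenly, that each of those three sites would carry a group able to stabilise a radical: the sulfonyl group by its acceptor character, the oxygen and the nitrogen by lone-pair donation (in fact the para carbon bears only hydrogen, and the nitrogen sits meta to C2). The forecaster concluded that this delocalisation should bring the barrier below that of plain benzene. Polar effects should be small, with the methyl radical nearly neutral. The forecaster judged that approach from the ring face would cost little, because the sulfonyl group would be tied back in its ring and the alkoxy group could rotate away. It expected the dispersion attraction of so large a substrate to lower the barrier further. The forecaster inferred an early transition state with a long forming C2-C8 bond, slightly longer than for benzene because the barrier would be lower.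

As drawn, the step is an attack of a small carbon radical at a ring carbon of a six-membered aromatic ring.

For the energies, gas-phase electronic energy is meant, counted from the separate molecules. The geometries and energies rest on OrbMol v2 (a neural network potential).

Across the whole step, the calculation shows a -23.9 kcal/mol reaction energy, between the separate, relaxed molecules of both sides. The climb comes out as a 5.9 kcal/mol barrier. The blind guess of 7.0 kcal/mol for the barrier turned out 1.1 kcal/mol too high. A single initial conformer stands behind the barrier.

Now we look at the ring around C2. In the drawn reactant C2 is a ring carbon bearing hydrogen, bonded to C1 and C6. C1 bears the sulfonyl sulfur, and C6 bears the oxygen of the side chain. In the drawn product C2 is a saturated carbon, with C1-C2 and C2-C6 drawn as single bonds. Let us write the lengths of those two bonds side by side. The optimised structures have C1-C2 at 1.38 Å in the path's first minimum and C2-C6 at 1.39 Å at the path's start. Next come C1-C2 at 1.41 Å at the saddle and C2-C6 at 1.41 Å in the transition structure. Then come C1-C2 at 1.50 Å at the path's end and C2-C6 at 1.50 Å at the end of the path.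

The new bond is C2-C8, to the methyl carbon C8. The calculation places C2-C8 at 1.54 Å at the product end of the path and C2-C8 at 2.23 Å at the saddle. The forecast of 2.30 Å for C2-C8 came out 0.07 Å too long. The potential imitates ωB97M-V with def2-TZVPD. To agree with DFT on like steps, the energy of the separated reactants was raised by four tenths of a kcal/mol.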